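Student: If I swap the group near the alkyne in this ketene reaction, what changes in the barrier and at the transition state?

Tutor: Let us begin with what is drawn, and take it slowly: `O=[C:2]=[C:1](Cl)Cl.CC(=O)OCC[C:3]#[CH:6]>>CC(=O)OCC[C:3]1=[CH:6][C:1](Cl)(Cl)[C:2]1=O`. The ketene `O=[C:2]=[C:1](Cl)Cl` meets the terminal alkyne `[CH:6]#[C:3]CCOC(C)=O`. Two bonds form, C1-C6 and C2-C3. C1-C2, drawn double in the ketene, drops to a single bond, and the triple bond C3-C6 ends as a double bond. The product carries a four-membered ring with a ketone in it.

Your second reaction keeps the ketene and takes the alkyne `[CH:6]#[C:3]COC(=O)OC` as its partner. We call the two the acetoxymethyl member and the methoxycarbonyloxy member, after the group that differs. In both, that group stands on the methylene carbon joined to C3. It touches no reacting atom itself, and it sits one atom away from a carbon that gains a bond. C6, at the other end of the alkyne, carries only its hydrogen in both members.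

Three things are open, then. Does a change at that distance reach the barrier at all? Which of the two new bonds does it reach, C2-C3 beside the group or C1-C6 at the far end of the alkyne? And does the place where the step ends move?

Take the barrier, and fix the terms for the energies: the level is ωB97M-V/def2-TZVP//B3LYP-D3(BJ)/def2-SVP in the gas phase, the energies are given in electronic energy and a barrier is counted from the separated molecules, unless something else is named. With that settled, from the acetoxymethyl member to the methoxycarbonyloxy member the barrier in electronic energy above the separated molecules at ωB97M-V/def2-TZVP//B3LYP-D3(BJ)/def2-SVP in the gas phase goes up by 2.6 kcal/mol, from 16.7 kcal/mol to 19.3 kcal/mol.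

Now look at each member's transition state, one bond at a time. The group stands beside C3. The bond to ask about next is C2-C3, and its distance is the plain measure to take. C2-C3 at the transition state of the methoxycarbonyloxy member, 1.76 Å, is longer than that bond at the transition state of the acetoxymethyl member, 1.72 Å. Then move along the alkyne to its terminal carbon, where C1-C6 forms. C1-C6 at the transition state of the methoxycarbonyloxy member, 2.81 Å, is longer than that bond at the transition state of the acetoxymethyl member, 2.74 Å.

Distances are one measure and bond orders another; bond orders are Wiberg bond orders in the IAO basis, at B3LYP-D3(BJ)/def2-SVP. How far has each bond come within one member? C2-C3 is further along than C1-C6 at the transition state of the acetoxymethyl member, and at the transition state of the methoxycarbonyloxy member, C2-C3 is further along than C1-C6. Now the two members against each other: the two members are about the same in the share of its change in bond order that C1-C6 has made and the share of its change in bond order that C2-C3 has made, all at the transition state. As for the place on the path, the transition state is early in both members.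

Where does the step end? The reaction energy in electronic energy between the separate, relaxed molecules of the two sides at ωB97M-V/def2-TZVP//B3LYP-D3(BJ)/def2-SVP in the gas phase for the acetoxymethyl member, -56.7 kcal/mol, and that for the methoxycarbonyloxy member, -56.3 kcal/mol, are about the same. For the method behind the geometries, the barrier in electronic energy above the separated molecules at B3LYP-D3(BJ)/def2-SVP in the gas phase for the acetoxymethyl member, 8.4 kcal/mol, is lower than that for the methoxycarbonyloxy member, 12.9 kcal/mol.

Does the barrier go along with the C1-C6 distance at the transition state in this pair?

In this pair the lower barrier in electronic energy above the separated molecules at ωB97M-V/def2-TZVP//B3LYP-D3(BJ)/def2-SVP in the gas phase goes with the shorter C1-C6 distance at the transition state.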